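At the reactant end of the path, before any bond has started to change, the step stands as drawn: `COC(OC)[C:5](=[O:6])[CH2:3][SiH:2](C)C>>COC(OC)[C:5]([O:6][SiH:2](C)C)=[CH2:3]`. As drawn, from left to right, this step is a 1,3-shift of a silyl group from carbon to oxygen.

The reactant, `COC(OC)[C:5](=[O:6])[CH2:3][SiH:2](C)C`, is a ketone with a silylmethyl group on one side of its carbonyl group and an acetal carbon on the other. The reacting atoms can be taken one at a time. Si2 is a silicon atom with four neighbours: C3, two methyl groups and one hydrogen. C3 is a methylene carbon; besides its two hydrogens, it is bonded to Si2 and to C5. C5 is the carbonyl carbon, double-bonded to O6 and single-bonded to C3. Its third neighbour is a carbon that carries two methoxy groups and one hydrogen, so a dimethoxymethyl group sits directly on C5. O6 is the carbonyl oxygen, and in the reactant its sole bond runs to C5. The four reacting atoms thus form a chain, Si2, C3, C5, O6, whose two ends are unbonded in the reactant.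

The product, `COC(OC)[C:5]([O:6][SiH:2](C)C)=[CH2:3]`, holds the same atoms with a new connection between them. Si2-O6 forms. Si2-C3 breaks. C3-C5 rises to a double bond. C5-O6 drops to a single bond. One bond forms, one breaks and two change their order. No atom enters or leaves, as the reactant and the product are isomers, and a single molecule is involved from one end of the path to the other.

In the product, C3 is a terminal methylene carbon that still bears its two hydrogens. O6 links C5 to Si2, which makes the product a silyl enol ether. Si2 keeps its two methyl groups and its hydrogen, with O6 in the place that C3 held. The dimethoxymethyl group stays on C5 and both of its methoxy groups stay on their carbon, so none of its bonds stands among those that change.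

A bond's progress is the share made of its change in Wiberg bond order from end to end of the path; the energies, electronic, in the gas phase, at B3LYP-D3(BJ)/def2-SVP, count from the minimum at the reactant end of the path. This step's barrier is 33.5 kcal/mol and its reaction energy -9.6 kcal/mol. At the saddle point Si2-O6 measures 1.99 Å (bond order 0.42) and Si2-C3 measures 2.27 Å (bond order 0.39). There the two forming and breaking bonds have come 55% of their way on the mean; in its class, 56 steps computed alike, the median is 54% and eight of ten lie between 52% and 55%: this step lies at the upper edge of that span, within a point of its end. Halved at the median of their reaction energies, -7.7 kcal/mol, these steps show a median of 54% at the saddle points of the more downhill half and of 54% in the other half: within a point of each other: in this class the two halves do not part; this step is of the more downhill half. Three classes computed alike, in the order of their median reaction energies, each with that median and with the median of how far the bonds have come at its saddle points: a 1,3-dipolar cycloaddition of a nitrile sulfide to an alkene, 662 steps: -34.8 kcal/mol, 27%; this step's class, 56 steps: -7.7 kcal/mol, 54%; a [2+2] cycloreversion of a cyclobutanone to a ketene and an alkene, 34 steps: +22.7 kcal/mol, 52%. A next step of this step's class has 2 points to allow for around the class's median: eight of ten or more of its steps keep within that. At the more reliable ωB97M-V/def2-TZVP the median reaction energy for the 1,3-dipolar cycloaddition of a nitrile sulfide to an alkene would be about -45 kcal/mol in place of -34.8 kcal/mol.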